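Look at what has to be made in `[CH:9]#[N+:6][NH-:7].C[C@H](C(F)(F)F)[CH:8]=[O:4]>>C[C@H](C(F)(F)F)[C@@H:8]1[NH:7][N:6]=[CH:9][O:4]1`: C9-O4 forms, and N7-C8 forms. What has to be broken? No drawn bond breaks outright. O4-C8 drops to a single bond, while C9-N6 is drawn triple on the left and double on the right. N6-N7 is drawn single on both sides.

Take the two partners in turn. In `[CH:9]#[N+:6][NH-:7]` you have a chain of three heavy atoms. C9 carries one hydrogen and is joined to N6, which bears the formal plus charge. N6 is joined to N7, which carries one hydrogen and the formal minus charge. In `C[C@H](C(F)(F)F)[CH:8]=[O:4]` C8 is the aldehyde carbon, doubly bonded to O4, and its carbon neighbour carries a methyl group and a trifluoromethyl group.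

Now the right-hand side. The molecule there holds a five-membered ring. Walk round it and you meet C8, N7, N6, C9 and O4, and then you are back at C8. C9 keeps its one hydrogen and is now bonded to both N6 and O4. C8 carries O4, N7, one hydrogen and the carbon with the methyl and trifluoromethyl groups.

The step drawn here, read from left to right, is a 1,3-dipolar cycloaddition of a nitrile imine to a carbonyl group.

You need two conventions from here on. Barriers are counted from the complex of the two partners; unless something else is named they are given in electronic energy, in the gas phase, at B3LYP-D3(BJ)/def2-SVP. For the bonds, the bond orders are of Wiberg's kind, in the IAO basis and the charges are IAO charges. The path runs in one stage.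

Which atoms do you watch along the path? Keep your eye on C9-O4 and N7-C8: at 3% of the stretch of the path in which the bonds change the electronic energy at B3LYP-D3(BJ)/def2-SVP in the gas phase is 3.1 kcal/mol above the complex of the two partners, with C9-O4 at 2.61 Å (bond order 0.04), N7-C8 at 2.52 Å (0.09).

Where does the transition state lie? The transition state comes at 45% of the stretch of the path in which the bonds change. And measured by bond order? The two forming bonds have made 28% of their change in bond order at the transition state, on average: by that measure (under 40% early, over 60% late) it is early; where it lies on the way, in per cent of the stretch, is another measure.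

How high is the transition state? The calculation gives a 9.4 kcal/mol barrier in electronic energy above the complex of the two partners at B3LYP-D3(BJ)/def2-SVP in the gas phase. Beside it stands a 9.8 kcal/mol barrier in electronic energy above the complex of the two partners at ωB97M-V/def2-TZVP//B3LYP-D3(BJ)/def2-SVP in the gas phase.

Now return to C9-O4 and N7-C8: at 100% of the stretch of the path in which the bonds change the electronic energy at B3LYP-D3(BJ)/def2-SVP in the gas phase is 40.2 kcal/mol below the complex of the two partners, with C9-O4 at 1.41 Å (bond order 1.00), N7-C8 at 1.58 Å (0.93).

Note that at 100% of that stretch the path is not yet at its end: the energy there lies 6.3 kcal/mol above the minimum at the product end of the path. Across the step there is a reaction energy in electronic energy between the minima at the two ends of the path at B3LYP-D3(BJ)/def2-SVP in the gas phase that comes to -46.5 kcal/mol.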